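`c1ccc([C:8]([O:9][CH2:5][CH:3]=[CH2:2])=[S:7])cc1`

A phenyl ring sits on C8, the carbon that carries both O9 and S7 in the step `c1ccc([C:8]([O:9][CH2:5][CH:3]=[CH2:2])=[S:7])cc1>>c1ccc([C:8](=[O:9])[S:7][CH2:2][CH:3]=[CH2:5])cc1`. The step drawn here, read from left to right, is a concerted [3,3] rearrangement of an O-allylic thiono compound to the S-allylic thiolo compound. In the reactant `[CH2:2]=[CH:3][CH2:5][O:9][C:8](=[S:7])c1ccccc1`, an ester of thionobenzoic acid, C8 holds S7 by a double bond and O9 by a single bond, and O9 carries an allyl chain through its methylene carbon C5. From C5 the chain continues to the methine carbon C3, which is joined by a double bond to the terminal methylene carbon C2. The new bond S7-C2 forms between the sulfur and that terminal carbon, and O9-C5 breaks. C8-O9 rises to a double bond and S7-C8 drops to a single bond; C5-C3 rises to a double bond and C3-C2 drops to a single bond. At the saddle point the reacting atoms form a ring of six atoms, a boat. In the product `[CH2:5]=[CH:3][CH2:2][S:7][C:8](=[O:9])c1ccccc1`, C8 is a carbonyl carbon, S7 bears the allyl chain through C2, and C5 is the new terminal methylene carbon. Both barriers are electronic energies in the gas phase, counted from the reactant at its lowest located minimum, on geometries from B3LYP-D3(BJ)/def2-SVP. This step's barrier reads 34.5 kcal/mol at M06-2X/def2-TZVP and 33.3 kcal/mol at ωB97M-V/def2-TZVP, a move by -1.2 kcal/mol. In its class, 201 steps computed alike, the same change comes to -1.1 kcal/mol in the median and to between -1.5 kcal/mol and -0.6 kcal/mol in eight of ten: this step lies inside that span. What carries over to a next step computed alike is the barrier at M06-2X/def2-TZVP plus the class's median, with an allowance of 0.5 kcal/mol, as an estimate of the barrier at ωB97M-V/def2-TZVP: of the steps counted, eight of ten or more bear that out. Left as it stands, this step's 34.5 kcal/mol at M06-2X/def2-TZVP lies 1.2 kcal/mol from its barrier at ωB97M-V/def2-TZVP; the class's median added gives a sum of 33.4 kcal/mol, 0.1 kcal/mol away: within the allowance. This step is itself among the 201 steps counted.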